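In `F[C:7]([CH:5]=[CH2:8])=[CH2:2].C/[N:1]=[CH:9]/C1CC1>>C[N:1]1[CH2:8][CH:5]=[C:7](F)[CH2:2][C@H:9]1C1CC1`, a fluorine atom sits on C7, the inner diene carbon joined to the methylene end C2, while its neighbour C5 carries only hydrogen and the methylene end C8. On the other molecule, N1 bears a methyl group and C9 bears a cyclopropyl group. As drawn, from left to right, this step is a hetero-Diels-Alder reaction of a diene with a heterodienophile. C2-C9 and C8-N1 are the new bonds, and they close a six-membered ring. C7-C5 rises to a double bond, while C2-C7, C5-C8 and C9-N1 each drop to a single bond.

From these structures the imine would be a poorer partner than an activated alkene. The forecaster reasoned that neither molecule was strongly pushed. It expected the barrier of this pairing to lie somewhat above that of an all-carbon counterpart since the forming carbon-nitrogen bond should be weaker than a carbon-carbon bond. The forecaster reasoned that two pi bonds were traded for two single bonds, so the step should run clearly downhill. The forecaster thought that the weaker carbon-nitrogen bond and the new ring would trim the gain relative to an all-carbon case.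

What follows is electronic energy at ωB97M-V/def2-TZVP on geometries from B3LYP-D3(BJ)/def2-SVP in the gas phase, with each barrier counted from the separated molecules, wherever nothing else is named. The two partners face a barrier of 23.5 kcal/mol in electronic energy above the separated molecules at ωB97M-V/def2-TZVP//B3LYP-D3(BJ)/def2-SVP in the gas phase. The blind forecast of 26.0 kcal/mol for the barrier in electronic energy above the separated molecules at ωB97M-V/def2-TZVP//B3LYP-D3(BJ)/def2-SVP in the gas phase lies 2.5 kcal/mol over the calculated value. Starting from the complex of the two partners, the path shows a barrier of 25.0 kcal/mol in electronic energy above the complex of the two partners at ωB97M-V/def2-TZVP//B3LYP-D3(BJ)/def2-SVP in the gas phase.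

The level of theory comes next, always on the same geometries. On the geometries optimised at B3LYP-D3(BJ)/def2-SVP, the saddle point's and those of the minima on both sides, the barrier in electronic energy above the separated molecules in the gas phase comes to 17.7 kcal/mol at B3LYP-D3(BJ)/def2-SVP, 20.6 kcal/mol at M06-2X/6-311+G(d,p), 18.2 kcal/mol at PBE0-D3(BJ)/def2-TZVP, 19.9 kcal/mol at ωB97X-D/def2-SVP and 23.5 kcal/mol at ωB97M-V/def2-TZVP. These values can also be read as shifts from the level that produced the geometries. With B3LYP-D3(BJ)/def2-SVP as the reference, M06-2X/6-311+G(d,p)//B3LYP-D3(BJ)/def2-SVP gives a barrier, counted from the separated molecules, that is 2.9 kcal/mol higher, in electronic energy in the gas phase. Likewise, with B3LYP-D3(BJ)/def2-SVP as the reference, ωB97X-D/def2-SVP//B3LYP-D3(BJ)/def2-SVP gives a barrier, counted from the separated molecules, that is 2.2 kcal/mol higher, in electronic energy in the gas phase. In a third comparison, with B3LYP-D3(BJ)/def2-SVP as the reference, PBE0-D3(BJ)/def2-TZVP//B3LYP-D3(BJ)/def2-SVP moves the barrier, counted from the separated molecules, by no more than 0.5 kcal/mol, in electronic energy in the gas phase: the two values count as about the same.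

Solvent comes last, with two continuum models for each of two solvents. Going from the gas phase to a conductor-like polarizable continuum model of acetonitrile at B3LYP-D3(BJ)/def2-SVP, in electronic energy, moves the barrier, counted from the separated molecules, by 0.6 kcal/mol: the two values count as about the same, and going from the gas phase to the SMD (solvation model based on density) continuum model of acetonitrile at B3LYP-D3(BJ)/def2-SVP, in electronic energy, moves the barrier, counted from the separated molecules, by 0.7 kcal/mol: the two values count as about the same. The second solvent supplies another pair. Going from the gas phase to a conductor-like polarizable continuum model of toluene at B3LYP-D3(BJ)/def2-SVP, in electronic energy, moves the barrier, counted from the separated molecules, by 0.3 kcal/mol: the two values count as about the same, and going from the gas phase to the SMD (solvation model based on density) continuum model of toluene at B3LYP-D3(BJ)/def2-SVP, in electronic energy, moves the barrier, counted from the separated molecules, by 0.3 kcal/mol: the two values count as about the same.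

Where the step leads is the last question. The overall step has a reaction energy that comes to -33.0 kcal/mol in electronic energy between the separate, relaxed molecules of the two sides at ωB97M-V/def2-TZVP//B3LYP-D3(BJ)/def2-SVP in the gas phase. The path itself has a reaction energy that comes to -30.1 kcal/mol in electronic energy between the minima at the two ends of the path at ωB97M-V/def2-TZVP//B3LYP-D3(BJ)/def2-SVP in the gas phase. The level of the geometries returns a reaction energy that comes to -28.7 kcal/mol in electronic energy between the minima at the two ends of the path at B3LYP-D3(BJ)/def2-SVP in the gas phase. The blind forecast of -33.0 kcal/mol for the reaction energy in electronic energy between the separate, relaxed molecules of the two sides at ωB97M-V/def2-TZVP//B3LYP-D3(BJ)/def2-SVP in the gas phase is exactly the calculated value and counts as a hit.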